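`N#C[C:9]#[N+:8][O-:7].CC(=O)O[C:2]1=[CH:4]CCC1`

Before any barrier is quoted, what has to be known about the step itself? Five atoms carry all of the change: C9, N8 and O7 of `N#C[C:9]#[N+:8][O-:7]`, and C2 and C4 of `CC(=O)O[C:2]1=[CH:4]CCC1`. At the saddle point these reacting atoms form a ring of five atoms. Two bonds form, C9-C2 and O7-C4. In the drawings C2-C4 drops to a single bond, C9-N8 drops from a triple to a double bond, and the product is `CC(=O)O[C@:2]12CCC[C@H:4]1[O:7][N:8]=[C:9]2C#N`. C2 bears the acetoxy group, C4 bears one hydrogen, and C9 bears the cyano group. Both C2 and C4 already belong to a carbocycle, so the product holds two fused rings that share these two carbons.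

What must be fixed before an energy means anything? The convention: the level is B3LYP-D3(BJ)/def2-SVP in the gas phase and the energies are given in electronic energy, unless something else is named; a barrier is counted from the separated molecules. The saddle point and the minima on both sides were optimised at that level, and every other level named below is a single point on those same geometries.

The open questions are then these. How high is the barrier at the geometry's own level? What does each change of level do to that number? And what does the energy of the whole reaction come to at each of these levels?

The shifts come ahead of the barriers, and the sceptic begins with the two levels that share the name of the geometry's own. For the one with the same basis set, set against B3LYP-D3(BJ)/def2-SVP, B3LYP/def2-SVP//B3LYP-D3(BJ)/def2-SVP raises the barrier, counted from the separated molecules, by 9.3 kcal/mol, both in electronic energy in the gas phase. With the other basis set, set against B3LYP-D3(BJ)/def2-SVP, B3LYP/6-31G(d)//B3LYP-D3(BJ)/def2-SVP raises the barrier, counted from the separated molecules, by 7.1 kcal/mol, both in electronic energy in the gas phase (this shift includes the effect of dropping the dispersion correction). What of the next name in the series? There, set against B3LYP-D3(BJ)/def2-SVP, M06-2X/6-31G(d)//B3LYP-D3(BJ)/def2-SVP raises the barrier, counted from the separated molecules, by 3.4 kcal/mol, both in electronic energy in the gas phase. Two levels remain, alike in name and differing in basis set. For one of them, set against B3LYP-D3(BJ)/def2-SVP, ωB97X-D/def2-SVP//B3LYP-D3(BJ)/def2-SVP raises the barrier, counted from the separated molecules, by 4.1 kcal/mol, both in electronic energy in the gas phase. For its companion, set against B3LYP-D3(BJ)/def2-SVP, ωB97X-D/6-311+G(d,p)//B3LYP-D3(BJ)/def2-SVP raises the barrier, counted from the separated molecules, by 4.3 kcal/mol, both in electronic energy in the gas phase.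

What are the barriers from which these shifts are taken? The calculation finds an 8.9 kcal/mol barrier in electronic energy above the separated molecules at B3LYP-D3(BJ)/def2-SVP in the gas phase. In the same order of levels, next stands an 18.2 kcal/mol barrier in electronic energy above the separated molecules at B3LYP/def2-SVP//B3LYP-D3(BJ)/def2-SVP in the gas phase. Then comes a 16.0 kcal/mol barrier in electronic energy above the separated molecules at B3LYP/6-31G(d)//B3LYP-D3(BJ)/def2-SVP in the gas phase. The fourth entry is a 12.3 kcal/mol barrier in electronic energy above the separated molecules at M06-2X/6-31G(d)//B3LYP-D3(BJ)/def2-SVP in the gas phase. The remaining pair begins with a 13.0 kcal/mol barrier in electronic energy above the separated molecules at ωB97X-D/def2-SVP//B3LYP-D3(BJ)/def2-SVP in the gas phase. It closes with a 13.3 kcal/mol barrier in electronic energy above the separated molecules at ωB97X-D/6-311+G(d,p)//B3LYP-D3(BJ)/def2-SVP in the gas phase.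

And the energy of the whole reaction, asked level by level? The geometry's own level yields a reaction energy in electronic energy between the separate, relaxed molecules of the two sides at B3LYP-D3(BJ)/def2-SVP in the gas phase that comes to -46.2 kcal/mol. The single points bring a reaction energy in electronic energy between the separate, relaxed molecules of the two sides at B3LYP/def2-SVP//B3LYP-D3(BJ)/def2-SVP in the gas phase that comes to -37.6 kcal/mol. Beside it stands a reaction energy in electronic energy between the separate, relaxed molecules of the two sides at B3LYP/6-31G(d)//B3LYP-D3(BJ)/def2-SVP in the gas phase that comes to -42.2 kcal/mol. The computed series continues with a reaction energy in electronic energy between the separate, relaxed molecules of the two sides at M06-2X/6-31G(d)//B3LYP-D3(BJ)/def2-SVP in the gas phase that comes to -58.9 kcal/mol. After that there is a reaction energy in electronic energy between the separate, relaxed molecules of the two sides at ωB97X-D/def2-SVP//B3LYP-D3(BJ)/def2-SVP in the gas phase that comes to -54.1 kcal/mol. The series ends with a reaction energy in electronic energy between the separate, relaxed molecules of the two sides at ωB97X-D/6-311+G(d,p)//B3LYP-D3(BJ)/def2-SVP in the gas phase that comes to -53.1 kcal/mol.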